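A forecaster of this step could see the structures and which bonds change, and no number from the calculation. On the page stands `[NH:7]=[NH:1].FC(F)[CH:5]=[O:9]>>FC(F)[CH2:5][OH:9].[N:7]#[N:1]`. As drawn, from left to right, this step is a transfer of two hydrogens from cis-diimide to a carbonyl group. Partner A is `[NH:7]=[NH:1]`, which bears H1, N1, H7 and N7, and partner B is `[O:9]=[CH:5]C(F)F`, which bears C5 and O9.

The drawing itself settles a few things. H7 passes from N7 to C5, and H1 passes from N1 to O9. H7-C5 and H1-O9 form, while H7-N7 and N1-H1 break. C5-O9 drops to a single bond, and N7 and N1 end up joined by a triple bond. The drawing is silent on how far each of these changes has gone at the top of the path, and on how high that top lies.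

Here the forecaster had to reason from the structures alone. It reasoned that both hydrogens would move in a single cyclic transition state. It argued that the nitrogen-nitrogen triple bond would make the step very exothermic, so the transition state should be early. H1 was thought to travel as a proton onto a lone pair of O9. H7 was thought to travel as a hydride onto C5. The forecaster judged the proton motion to be the easier of the two, and it expected H1-O9 to run ahead of H7-C5 in forming. It expected H7-N7 to have begun to stretch at the transition state. The forecaster reasoned that bringing two molecules together would cost free energy, and it reasoned that the cyclic array of atoms would add a further cost.

Each of these ideas needs a number before anything can be said about it. Is there a saddle point, to begin with? The calculation locates one with a single imaginary frequency of 61i cm-1.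

The next thing to pin down is how near H1 has come to O9, and that needs a yardstick from the far end of the path. The path ends with an H1-O9 distance of 0.96 Å at the product end of the path, and the saddle point has an H1-O9 distance of 2.13 Å at the transition state. The forecast of 1.30 Å for H1-O9 was 0.83 Å too short.

The breaking bonds need the opposite yardstick, their starting lengths. The path opens with an H7-N7 distance of 1.05 Å at the reactant end of the path, and the saddle point holds an H7-N7 distance of 1.05 Å at the transition state. The forecast of 1.22 Å for H7-N7 was 0.17 Å too long. What of the other breaking bond? H7-N7 at the transition state, 1.05 Å, and N1-H1, 1.05 Å, are about the same.

That leaves the carbon end, where the optimised structure has an H7-C5 distance of 2.68 Å at the transition state. Which of these distances carries the motion across the saddle point? Of the stretching of the four forming and breaking bonds in the imaginary mode, H7-C5 makes up 75%, and of the stretching of the four forming and breaking bonds in the imaginary mode, H1-O9 makes up 25%.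

Distances are one measure, and a sceptic wants a second one, so the bonding has to be asked directly. Charges are IAO charges and bond orders are Wiberg bond orders in the IAO basis, at B3LYP-D3(BJ)/def2-SVP. The bond order of H7-C5 at the transition state, 0.01, and that of H1-O9, 0.03, are about the same, and the bond order of H7-N7 at the transition state, 0.91, and that of N1-H1, 0.88, are about the same. The two heavy-atom bonds stand at N7-N1 with a bond order of 2.06 at the transition state and C5-O9 with a bond order of 1.93. How far along is the whole array of changes? The four forming and breaking bonds have made 0% of their change in bond order on average. The blind forecast that the transition state would be early holds: the transition state is early.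

Which pair of frontier orbitals stands closer in energy? The gap from the HOMO of partner B to the LUMO of partner A at B3LYP-D3(BJ)/def2-SVP, 6.4 eV, is larger than the gap from the HOMO of partner A to the LUMO of partner B at B3LYP-D3(BJ)/def2-SVP, 4.7 eV.

What remains to be known is the energy, and for that the terms have to be fixed. What follows is free energy (low modes after Grimme, 1 M) at ωB97M-V/def2-TZVP on geometries from B3LYP-D3(BJ)/def2-SVP in the gas phase wherever nothing else is named, with each barrier counted from the separated molecules. What does it cost each partner to take on its shape at the saddle point? The electronic distortion energy of partner A at B3LYP-D3(BJ)/def2-SVP in the gas phase, 0.0 kcal/mol, and that of partner B, 0.1 kcal/mol, are about the same. Between the two partners the calculation has an electronic interaction energy of -5.2 kcal/mol between the two distorted partners at the transition state at B3LYP-D3(BJ)/def2-SVP in the gas phase. The whole step comes to a reaction energy of -74.6 kcal/mol in free energy (low modes after Grimme, 1 M) between the separate, relaxed molecules of the two sides at ωB97M-V/def2-TZVP//B3LYP-D3(BJ)/def2-SVP in the gas phase.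

How high, then, is the top of the path? The barrier in free energy (low modes after Grimme, 1 M) above the separated molecules in the gas phase, always with the saddle point and the minima on both sides as optimised at B3LYP-D3(BJ)/def2-SVP, comes to 3.8 kcal/mol at B3LYP-D3(BJ)/def2-SVP, 4.8 kcal/mol at M06-2X/6-31G(d), 6.3 kcal/mol at M06-2X/def2-TZVP, 4.9 kcal/mol at ωB97X-D/def2-SVP and 6.3 kcal/mol at ωB97M-V/def2-TZVP. The blind forecast of 28.0 kcal/mol for the barrier in free energy (low modes after Grimme, 1 M) above the separated molecules at ωB97M-V/def2-TZVP//B3LYP-D3(BJ)/def2-SVP in the gas phase was 21.7 kcal/mol too high.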